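Reaction to work through: `N#Cc1ccc([C:5]2=[C:7](Cl)[CH2:3][C:6](=[O:4])[CH2:1]2)cc1>>N#Cc1ccc([C:5]([C:7](Cl)=[CH2:3])=[CH2:1])cc1.[C-:6]#[O+:4]`. C7 carries a chloro group and C5 a phenyl ring with a cyano group para to the ring bond; these two carbons form the double bond of the starting material. Beside them sit two methylene carbons, C3 on the C7 side and C1 on the C5 side, and both are bonded to the carbonyl carbon C6, whose oxygen is O4. The starting material is a ketone with five atoms in its ring, one ring bond being a carbon-carbon double bond. C1 and C3 each bear two hydrogens and no other group. The ring is unsymmetrical only through the substituents on C5 and C7, with the chloro group on one side and the aryl group on the other, and the two bonds at the carbonyl carbon are different bonds for that reason alone. Two bonds break, both at C6: C3-C6 and C1-C6. C6 leaves the ring with O4 as carbon monoxide, a separate molecule drawn with a triple bond between those two atoms. In the organic fragment, C3-C7 rises to a double bond, C5-C1 rises to a double bond, and C7-C5 drops to a single bond. The product is an open-chain diene with C1 and C3 as its terminal methylene carbons.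

As drawn, this reaction is a cheletropic loss of carbon monoxide from a cyclic ketone to a diene; a card (a summary in numbers, counted over reactions of one class) of that class is counted over 32 such reactions that we have computed ourselves; they all start from a 3-cyclopentenone with a chloro, methoxycarbonyl, methyl, phenyl or trifluoromethyl group on one double-bond carbon and an aryl or hetaryl group on the other. From member to member of the card the group on the other double-bond carbon changes. A barrier counts from the minimum at the reactant end of the path; all energies are electronic, at ωB97M-V/def2-TZVP//B3LYP-D3(BJ)/def2-SVP in the gas phase. With 57.3 kcal/mol as their median, eight of ten of the card's barriers fall between 55.0 kcal/mol and 58.1 kcal/mol. As an estimate for a member left out, the median of the others has a mean absolute error of 0.9 kcal/mol; for 81% of the members it lies within two kcal/mol. The other members' median gives this reaction 57.3 kcal/mol. The barrier that the calculation finds for this reaction is 57.7 kcal/mol. The range of eight in ten of the card's barriers has this one inside it. 0.4 kcal/mol too low: so the estimate came out, a miss smaller than the card's mean error of 0.9 kcal/mol. The two breaking bonds go by length on the card: the shorter of each reaction with the shorter ones, the longer with the longer; at the saddle point, the card has the shorter breaking bond (C1-C6 here) between 2.07 Å and 2.12 Å in eight of ten reactions and estimates 2.08 Å; calculated: 2.10 Å; the card has the longer breaking bond (C3-C6 here) between 2.13 Å and 2.19 Å in eight of ten reactions and estimates 2.16 Å; calculated: 2.15 Å.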